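I start with the drawing. The step is `N#Cc1cccc([C@@H:4]2[CH:8]=[CH:2][O:5]2)c1>>N#Cc1cccc(/[CH:4]=[CH:8]\[CH:2]=[O:5])c1`. The reactant holds a four-membered ring with one oxygen in it. Going round the ring I meet C4, C8, C2 and O5. C4 carries one hydrogen and the aryl group, a benzene ring with a cyano group meta to C4. C8 and C2 are joined by the double bond of the ring, and each carries one hydrogen. O5 links C2 back to C4. The benzene ring and the cyano group are drawn the same on both sides. On the right the ring is gone: a chain runs from the aryl group through C4, C8 and C2 to O5. In that product as drawn, the aryl group and C2 stand cis across C8-C4.

As drawn, from left to right, this step is a four-electron ring opening of a 2H-oxete.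

Now I list the bonds. O5-C4 breaks, and the ring opens. O5-C2 rises to a double bond, so C2 becomes a carbonyl carbon. C8-C4 rises to a double bond. C2-C8 drops to a single bond. That makes four bonds to track, and one of them breaks.

I fix the convention now: unless something else is named, an energy here is an electronic energy at B3LYP-D3(BJ)/def2-SVP in the gas phase, and a barrier is counted from the minimum at the reactant end of the path. For the bonds, bond orders are Wiberg bond orders in the IAO basis and charges are IAO charges.

What length and bond order does O5-C4 have on the climb? 48% into the stretch of the path in which the bonds change, the electronic energy at B3LYP-D3(BJ)/def2-SVP in the gas phase stands at 21.7 kcal/mol above the minimum at the reactant end of the path; O5-C4 is 1.95 Å long (bond order 0.62).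

I stay with the same bond. Where along the stretch is it halfway through its change? O5-C4 is half changed at 61% of the stretch of the path in which the bonds change.

Now the summit of the path. Where does the transition state lie? The transition state comes at 64% of that stretch. How high is it? The calculation puts it at a 24.9 kcal/mol barrier in electronic energy above the minimum at the reactant end of the path at B3LYP-D3(BJ)/def2-SVP in the gas phase. Beside that stands a 30.0 kcal/mol barrier in electronic energy above the minimum at the reactant end of the path at ωB97M-V/def2-TZVP//B3LYP-D3(BJ)/def2-SVP in the gas phase.

Which end of the path does the transition state stand nearer to? Judged by how far the bond changes have come, the transition state is central. And how many stages does the path have? The path has a single stage.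

On the descent, O5-C4 is again the bond to look at. What has become of it near the close of the stretch? 97% into the stretch of the path in which the bonds change, the electronic energy at B3LYP-D3(BJ)/def2-SVP in the gas phase stands at 11.6 kcal/mol above the minimum at the reactant end of the path; O5-C4 is 2.29 Å long (bond order 0.13).

At 97% of that stretch the path is not yet at its end: the energy there lies 41.7 kcal/mol above the minimum at the product end of the path. The whole step comes out at a -30.1 kcal/mol reaction energy in electronic energy between the minima at the two ends of the path at B3LYP-D3(BJ)/def2-SVP in the gas phase. B3LYP-D3(BJ)/def2-SVP puts this step's reaction energy too low: on the same geometries ωB97M-V/def2-TZVP gives -22.0 kcal/mol.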